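Student: When carbon monoxide slips into a carbon-oxygen bond, what actually happens along the way?

Tutor: Let us begin at the reactant end, where every bond is still as drawn. One partner is carbon monoxide, `[C-:9]#[O+:8]`, whose carbon is C9 and whose oxygen is O8. The other is `[H]/N=[C:3](/C(C)C)[O:7]N`. Its carbon C3 carries three things: an imine nitrogen with its hydrogen, an isopropyl group, and the oxygen O7, which in turn carries an amino group. The product is `[H]/N=[C:3](/C(C)C)[C:9](=[O:8])[O:7]N`. Compare the two sides and you see that C9 now stands between C3 and O7, still bonded to O8 as a carbonyl oxygen.

From the drawings alone we can list the bookkeeping. C9-C3 forms. C9-O7 forms. C3-O7 breaks. The three atoms C9, C3 and O7 make up a three-membered ring at the transition state, and O8 lies outside that ring. All of this takes place in one step, with the imine, the isopropyl group and the amino group carried along unchanged in their connections.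

That leaves the questions that the drawings do not settle. Where along the path does the transition state lie? How high is it? Do the two new bonds of C9 change together, or one after the other?

Two conventions are needed to read what comes next. For the energies, what follows is electronic energy at B3LYP-D3(BJ)/def2-SVP in the gas phase wherever nothing else is named, with each barrier counted from the complex of the two partners. For the bonds, bond orders are Wiberg bond orders in the IAO basis and charges are IAO charges.

Now walk forward to the top of the path and look at the triangle of C9, C3 and O7. How long is each of its sides, and what is its bond order? In the calculation, 32% into the stretch of the path in which the bonds change, the electronic energy at B3LYP-D3(BJ)/def2-SVP in the gas phase stands at 50.6 kcal/mol above the complex of the two partners; C9-C3 is 1.58 Å long (bond order 0.81), C9-O7 is 2.03 Å long (0.33), C3-O7 is 1.85 Å long (0.37). That point is the saddle point itself: the transition state comes at 32% of the stretch of the path in which the bonds change.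

As for the height, the optimised structures yield a barrier of 50.6 kcal/mol in electronic energy above the complex of the two partners at B3LYP-D3(BJ)/def2-SVP in the gas phase. A single-point energy on the same geometries comes out as a barrier of 61.8 kcal/mol in electronic energy above the complex of the two partners at ωB97M-V/def2-TZVP//B3LYP-D3(BJ)/def2-SVP in the gas phase.

Student: And the two new bonds to C9, do they keep pace?

Tutor: Here the bond orders followed along the whole path speak: along the path C9-O7 lags behind C9-C3. The old bond to oxygen can be set against the new one as well: along the path C3-O7 changes before C9-O7. On the overall form of the journey, the path runs in two stages through a single transition state, with no minimum between them.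

What remains is to go to the product end and look at the same three distances once more. Does C9 sit between its two neighbours as the drawn product has it, and where has the energy arrived? At the far end, 99% into the stretch of the path in which the bonds change, the electronic energy at B3LYP-D3(BJ)/def2-SVP in the gas phase stands at 1.2 kcal/mol above the complex of the two partners; C9-C3 is 1.50 Å long (bond order 0.94), C9-O7 is 1.38 Å long (0.97), C3-O7 is 2.35 Å long (0.03).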